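How high is the barrier of the step `Fc1ccccc1[C:4]#[N+:6][S-:9].CC[C:5]#[CH:7]>>CC[c:5]1[s:9][n:6][c:4](-c2ccccc2F)[cH:7]1` at each of three levels of theory?

Two bonds have to be made, C4-C7 and S9-C5, and no bond has to break outright. C4-N6 and C7-C5 are drawn as triple bonds on the left and end up as bonds of the new ring. In the nitrile sulfide, N6 carries the formal positive charge and S9 the formal negative charge. In the alkyne, C7 carries a hydrogen and C5 the ethyl group. In the product the ethyl group stands on C5, bonded to S9, and the fluorophenyl group stands on C4, bonded to N6. The drawn product holds a five-membered ring of one sulfur, one nitrogen and three carbons.

As drawn, from left to right, this step is a 1,3-dipolar cycloaddition of a nitrile sulfide to an alkyne.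

The saddle point and the minima on both sides were optimised at B3LYP-D3(BJ)/def2-SVP. The levels M06-2X/6-31G(d) and ωB97X-D/def2-SVP enter as single points on those structures. What barrier does each level give, what reaction energy does each level give, and how far does each single-point barrier stand from the barrier at the level of the optimisation?

Energies are given in electronic energy at B3LYP-D3(BJ)/def2-SVP in the gas phase, unless something else is named, and a barrier is counted from the separated molecules. The calculation gives a 7.5 kcal/mol barrier in electronic energy above the separated molecules at B3LYP-D3(BJ)/def2-SVP in the gas phase. The first single point yields an 11.1 kcal/mol barrier in electronic energy above the separated molecules at M06-2X/6-31G(d)//B3LYP-D3(BJ)/def2-SVP in the gas phase. The second single point yields an 11.2 kcal/mol barrier in electronic energy above the separated molecules at ωB97X-D/def2-SVP//B3LYP-D3(BJ)/def2-SVP in the gas phase.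

Now the reaction energies, in the same order. The optimised structures come to a reaction energy of -81.2 kcal/mol in electronic energy between the separate, relaxed molecules of the two sides at B3LYP-D3(BJ)/def2-SVP in the gas phase. The first single point yields a reaction energy of -83.9 kcal/mol in electronic energy between the separate, relaxed molecules of the two sides at M06-2X/6-31G(d)//B3LYP-D3(BJ)/def2-SVP in the gas phase. The second single point yields a reaction energy of -87.5 kcal/mol in electronic energy between the separate, relaxed molecules of the two sides at ωB97X-D/def2-SVP//B3LYP-D3(BJ)/def2-SVP in the gas phase.

What remains is the size of each shift in the barrier, taken in the same order of levels. For the first single point, in electronic energy in the gas phase, the change from B3LYP-D3(BJ)/def2-SVP to M06-2X/6-31G(d)//B3LYP-D3(BJ)/def2-SVP raises the barrier, counted from the separated molecules, by 3.6 kcal/mol. For the second single point, in electronic energy in the gas phase, the change from B3LYP-D3(BJ)/def2-SVP to ωB97X-D/def2-SVP//B3LYP-D3(BJ)/def2-SVP raises the barrier, counted from the separated molecules, by 3.7 kcal/mol.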